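In `Clc1cccc(/[CH:5]=[CH:9]/[CH:3]=[CH:1]\[CH:7]=[CH2:8])c1` a chain of six carbon atoms runs from C5 to C8. C5 carries the chlorophenyl ring, with the chlorine atom at the ring position meta to the chain, and is doubly bonded to C9. C9 is singly bonded to C3, C3 is doubly bonded to C1, C1 is singly bonded to C7, and C7 is doubly bonded to the unsubstituted methylene end C8. The two ends of the chain, C5 and C8, are not bonded to each other in the reactant. In the product `Clc1cccc([C@H:5]2[CH2:8][CH:7]=[CH:1][CH:3]=[CH:9]2)c1` they are, so a six-membered carbon ring has closed. The one bond that forms is C8-C5. The remaining five bonds of the chain trade places as drawn. C8-C7 drops to a single bond, C1-C3 drops to a single bond, and C9-C5 drops to a single bond. C7-C1 rises to a double bond, and C3-C9 rises to a double bond. C5 becomes a stereocentre that holds the aryl group, a hydrogen atom, C8 and C9. No bond breaks, and the aryl ring with its chlorine atom is drawn alike on both sides.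

How high is the saddle point of this ring closure, what does the closure return in energy, and how does each number depend on the level chosen? The convention comes before any energy: unless something else is named, an energy here is an electronic energy at B3LYP-D3(BJ)/def2-SVP in the gas phase, and a barrier is counted from the reactant at its lowest located minimum. The saddle point and the minima on both sides were optimised at that level, and every other level named below is a single point on those geometries. For the ring closure the calculation finds a barrier in electronic energy above the reactant at its lowest located minimum at B3LYP-D3(BJ)/def2-SVP in the gas phase that comes to 28.1 kcal/mol. The product side enters with a -10.4 kcal/mol reaction energy in electronic energy between the separate, relaxed molecules of the two sides at B3LYP-D3(BJ)/def2-SVP in the gas phase.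

The next level keeps the name of the method and takes the triple-zeta basis set, which leads to a barrier in electronic energy above the reactant at its lowest located minimum at B3LYP-D3(BJ)/def2-TZVP//B3LYP-D3(BJ)/def2-SVP in the gas phase that comes to 28.6 kcal/mol. Against the geometry's own level, in electronic energy in the gas phase, the change from B3LYP-D3(BJ)/def2-SVP to B3LYP-D3(BJ)/def2-TZVP//B3LYP-D3(BJ)/def2-SVP moves the barrier, counted from the reactant at its lowest located minimum, by 0.5 kcal/mol, which counts as about the same. The closure comes with a -7.6 kcal/mol reaction energy in electronic energy between the separate, relaxed molecules of the two sides at B3LYP-D3(BJ)/def2-TZVP//B3LYP-D3(BJ)/def2-SVP in the gas phase.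

Next in the sequence stands a barrier in electronic energy above the reactant at its lowest located minimum at PBE0-D3(BJ)/def2-SVP//B3LYP-D3(BJ)/def2-SVP in the gas phase that comes to 26.7 kcal/mol. Here, in electronic energy in the gas phase, the change from B3LYP-D3(BJ)/def2-SVP to PBE0-D3(BJ)/def2-SVP//B3LYP-D3(BJ)/def2-SVP lowers the barrier, counted from the reactant at its lowest located minimum, by 1.4 kcal/mol. The accompanying value is a -16.1 kcal/mol reaction energy in electronic energy between the separate, relaxed molecules of the two sides at PBE0-D3(BJ)/def2-SVP//B3LYP-D3(BJ)/def2-SVP in the gas phase. With the triple-zeta basis set the computed values are a barrier in electronic energy above the reactant at its lowest located minimum at PBE0-D3(BJ)/def2-TZVP//B3LYP-D3(BJ)/def2-SVP in the gas phase that comes to 27.0 kcal/mol and a -13.7 kcal/mol reaction energy in electronic energy between the separate, relaxed molecules of the two sides at PBE0-D3(BJ)/def2-TZVP//B3LYP-D3(BJ)/def2-SVP in the gas phase.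

The remaining single point yields a barrier in electronic energy above the reactant at its lowest located minimum at ωB97X-D/def2-SVP//B3LYP-D3(BJ)/def2-SVP in the gas phase that comes to 28.8 kcal/mol, beside a -17.6 kcal/mol reaction energy in electronic energy between the separate, relaxed molecules of the two sides at ωB97X-D/def2-SVP//B3LYP-D3(BJ)/def2-SVP in the gas phase. As for its shift, in electronic energy in the gas phase, the change from B3LYP-D3(BJ)/def2-SVP to ωB97X-D/def2-SVP//B3LYP-D3(BJ)/def2-SVP moves the barrier, counted from the reactant at its lowest located minimum, by 0.7 kcal/mol, which counts as about the same.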